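In `C[C-:7]=[N+:3]=[C:1](C)[CH2:9][CH3:5]>>C[C:7](=[N:3][C:1](C)=[CH2:9])[CH3:5]`, the bond to be made is C5-C7 and the bond to be broken is C5-C9. Sorted by what happens to the bonds, this step stands with steps that start from one molecule, from a public data set, recomputed alike, in which likewise a carbon-carbon bond forms, a carbon-carbon bond breaks, a carbon-carbon single bond becomes a double bond and a carbon-nitrogen double bond becomes a single bond. Membership goes by the changing bonds and by which of them share an atom, not by what else the molecule bears; the largest member has 9 non-hydrogen atoms. The reactant is one open-chain molecule of seven non-hydrogen atoms. N3 carries a formal positive charge and stands doubly bound to both C7 and C1. C7 carries the formal negative charge and one methyl group. C1 carries a methyl group and an ethyl group, in which C9 is the methylene carbon and C5 the terminal methyl carbon. Between C5 and C7 along the chain lie C9, C1 and N3. A methyl group, C5 with its three hydrogens, passes from C9 to C7 in this step. C1-C9 rises to a double bond, and C1-N3 drops to a single bond. In the product, C7 bears two methyl groups and a double bond to N3, C1 bears a methyl group, a single bond to N3 and a double bond to C9, now a methylene end, and the formal charges are gone. Barriers from the minimum at the reactant end of the path, in electronic energy, in the gas phase, on geometries optimised at B3LYP-D3(BJ)/def2-SVP. From B3LYP-D3(BJ)/def2-SVP to ωB97M-V/def2-TZVP this step's barrier goes from 59.8 kcal/mol to 59.9 kcal/mol: by +0.1 kcal/mol. The 38 steps of its class computed alike show +0.7 kcal/mol in the median for that change, eight of ten between -3.6 kcal/mol and +3.0 kcal/mol: this step lies inside that span. The class's median move, +0.7 kcal/mol, is smaller than the allowance, so it is the allowance that counts; what carries over to a next step computed alike is the barrier at B3LYP-D3(BJ)/def2-SVP plus the class's median, with an allowance of 4.3 kcal/mol, as an estimate of the barrier at ωB97M-V/def2-TZVP: it held in eight of ten or more of these steps. This step's own barriers, 59.8 kcal/mol at B3LYP-D3(BJ)/def2-SVP and 59.9 kcal/mol at ωB97M-V/def2-TZVP, differ by 0.1 kcal/mol; with the median added the sum reads 60.5 kcal/mol and misses by 0.6 kcal/mol: within the allowance; on this step the median added makes the miss larger, not smaller. This step is itself among the 38 steps counted.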